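What does the saddle point of this step look like, and how much energy does it cost?

The step as drawn is `s1c(Nc2ncc(cc2)Cl)nc(-c2ncc(cc2)OC)[c:2]1[Cl:8].c1[c:6](ccc(F)c1)[O-:4]>>c1(ccc(-c2nc(Nc3ccc(cn3)Cl)s[c:2]2[O:4][c:6]2ccc(cc2)F)nc1)OC.[Cl-:8]`

In kind, the step is an attack by an anion on a halogen-bearing aromatic carbon.

Which bonds have to change? Comparing the two sides, C2 trades one partner for another: C2-O4 forms and C2-Cl8 breaks.

What surrounds the reacting atoms? The substrate carries a five-membered ring that holds one sulfur and one nitrogen. C2 is bonded to the ring sulfur and to the ring carbon that bears the methoxypyridine ring, and it carries Cl8 as well. In the 4-fluorophenoxide, O4 bears the formal negative charge and sits on C6, with fluorine para to C6.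

How long are the two changing bonds at the transition state? The transition state shows lengths of 1.81 Å for C2-O4 and 1.78 Å for C2-Cl8 at the saddle. Beside these stand C2-Cl8 measuring 1.71 Å at the path's reactant end and C2-O4 measuring 1.36 Å in the path's last minimum.

How far has each bond changed in electronic terms? For this question, the charges and the Wiberg bond orders are from GFN2-xTB. The transition state has a bond order of 0.46 for C2-O4 at the transition state and a bond order of 0.93 for C2-Cl8.

What of the bond between O4 and its ring, drawn single on both sides? The computation returns a bond order of 1.19 for C6-O4.

Which partner gives electrons? The 4-fluorophenoxide has given up charge at the saddle point, and the substrate has taken up charge at the transition state.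

How high is the saddle point in energy? For all energies here, counting starts at the partners' complex, with gas-phase electronic energy, where nothing else is named. The origin of both geometries and energies is a neural network potential named OrbMol v2. The climb comes out as a 19.2 kcal/mol barrier. The path started from a single initial conformer.

And what of the products, the aryl ether and the chloride ion? For this side, the calculation shows a reaction energy of -24.2 kcal/mol from the first minimum to the last, where the products lie together as one complex. The potential imitates ωB97M-V in def2-TZVPD. A correction fitted to DFT on similar steps lowered the energy of the saddle point by three tenths of a kcal/mol.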